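Which groups sit at the reacting atoms in `C1C[N+:4]([O-:3])=[CH:5]C1.C[N:6]=[CH2:1]>>C[N:6]1[O:3][N:4]2CCC[C@H:5]2[CH2:1]1`? C5 bears one hydrogen and a ring methylene, and its neighbour N4 bears O3 and a second ring methylene. C1 is a methylene end, and its neighbour N6 bears a methyl group.

As drawn, from left to right, this step is a 1,3-dipolar cycloaddition of a nitrone to an imine. This way round is one of two ways in which these two partners could add; calculation alone does not settle which way such partners take in an experiment.

What is each molecule? The nitrone is a five-membered ring of one nitrogen and four carbons, with a positive formal charge on that nitrogen and a negative one on the oxygen it carries. The imine is an open chain. The product is neutral and has two five-membered rings that share one bond; the new ring holds two nitrogens, one oxygen and two carbons.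

Which bonds change? C5-C1 forms and O3-N6 forms, and the new ring closes through N6, O3, N4, C5 and C1. C5-N4 drops to a single bond, and C1-N6 drops to a single bond. C5 is a stereocentre in the product.

One set of geometries, optimised at B3LYP-D3(BJ)/def2-SVP, serves both levels; each reaction energy is taken between the separate, relaxed molecules of the two sides; the comparison is of electronic energies in the gas phase. The reaction energy of this step is 6.9 kcal/mol at B3LYP/def2-SVP, 1.2 kcal/mol at B3LYP-D3(BJ)/def2-SVP: a shift of -5.7 kcal/mol. For this class (73 counted steps), the shift has a median of -7.5 kcal/mol, eight of ten from -8.5 kcal/mol to -6.2 kcal/mol; this step, not one of those counted, lies over that span. For a further step of this class, the estimate of the reaction energy at B3LYP-D3(BJ)/def2-SVP is the value at B3LYP/def2-SVP less 7.5 kcal/mol; 1.3 kcal/mol is the margin, as far as that span reaches from the median; the margin tells how well the one level can stand in for the other in this class, not how accurate either is. This step by the rule: 6.9 kcal/mol less 7.5 kcal/mol comes to -0.6 kcal/mol, against 1.2 kcal/mol at B3LYP-D3(BJ)/def2-SVP; the difference, 1.8 kcal/mol, is outside the margin.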